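In `C[C:5](C)=[S+:9][O-:8]`, C5 carries two methyl groups and is doubly bonded to S9; S9 bears a formal positive charge and holds O8, which bears a formal negative charge. In `[CH:2]#[C:7]c1cccc([N+](=O)[O-])c1`, the triple bond joins C7 and C2: C7 carries a benzene ring with a nitro group in the meta position, and C2 is the terminal carbon with its hydrogen atom. The step as drawn, with labels on the reacting atoms, is `C[C:5](C)=[S+:9][O-:8].O=[N+]([O-])c1cccc([C:7]#[CH:2])c1>>C[C:5]1(C)[S:9][O:8][C:7](c2cccc([N+](=O)[O-])c2)=[CH:2]1`. As drawn, from left to right, this step is a 1,3-dipolar cycloaddition of a sulfine (a thiocarbonyl oxide) to an alkyne. Two bonds form, C5-C2 and O8-C7. The drawn product holds a five-membered ring. Going round it, C5 is bonded to S9, S9 to O8, O8 to C7, C7 to C2, and C2 back to C5. C5-S9 drops to a single bond, and C2-C7 goes from a triple to a double bond. C5 keeps both methyl groups, C7 keeps the ring with the nitro group, C2 keeps its hydrogen atom, and S9 carries no formal charge in the drawn product. The oxygen atom of the dipole goes to the alkyne carbon that bears the ring, and the carbon with the two methyl groups goes to the terminal alkyne carbon.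

For the path, barriers are counted from the complex of the two partners; unless something else is named they are given in electronic energy, in the gas phase, at B3LYP-D3(BJ)/def2-SVP. For the changing bonds, the charges are IAO charges and the bond orders are of Wiberg's kind, in the IAO basis. Two pairs of atoms are the ones to watch, C5 with C2 and O8 with C7, and at 3% of the stretch of the path in which the bonds change the electronic energy at B3LYP-D3(BJ)/def2-SVP in the gas phase is 13.9 kcal/mol above the complex of the two partners, with C5-C2 at 2.51 Å (bond order 0.08), O8-C7 at 2.68 Å (0.04). Where does the transition state lie? The transition state comes at 30% of the stretch of the path in which the bonds change, and judged by how far the bond changes have come, the transition state is early. Which of the two new bonds has come further there? C5-C2 is further along than O8-C7 at the transition state. How high does the path reach? The saddle point carries a 21.6 kcal/mol barrier in electronic energy above the complex of the two partners at B3LYP-D3(BJ)/def2-SVP in the gas phase, and beside it stands a 29.0 kcal/mol barrier in electronic energy above the complex of the two partners at ωB97M-V/def2-TZVP//B3LYP-D3(BJ)/def2-SVP in the gas phase. Do C5-C2 and O8-C7 change together or one after the other? Along the path O8-C7 lags behind C5-C2. Here C5-C2 is half changed at 34% of the stretch of the path in which the bonds change, and O8-C7 is half changed at 65% of that stretch. The path has a single stage. The same two pairs, C5 with C2 and O8 with C7, are the ones to look at again: at 77% of the stretch of the path in which the bonds change the electronic energy at B3LYP-D3(BJ)/def2-SVP in the gas phase is 6.8 kcal/mol below the complex of the two partners, with C5-C2 at 1.57 Å (bond order 0.94), O8-C7 at 1.85 Å (0.69). The point at 77% of that stretch is not the path's end: its energy stands 44.8 kcal/mol above the minimum at the product end of the path. The step has a reaction energy in electronic energy between the minima at the two ends of the path at B3LYP-D3(BJ)/def2-SVP in the gas phase that comes to -51.6 kcal/mol. A basis as small as def2-SVP describes oxidised sulfur poorly. With the geometries unchanged, a better level, ωB97M-V/def2-TZVP, gives this step a reaction energy of -43.4 kcal/mol.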